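Student: Which groups sit at the reacting atoms of this ester, and which bonds change?

Tutor: Let us start from the drawing: `COC[C@H:8]([CH3:9])[O:7][CH:2]=[O:6]>>COC[CH:8]=[CH2:9].[O:7]=[CH:2][OH:6]`. The step drawn here, read from left to right, is an ester pyrolysis (syn elimination of an acid from a carboxylic or carbonic ester). The left side is one molecule, the formate ester `COC[C@H:8]([CH3:9])[O:7][CH:2]=[O:6]`. C8 carries one hydrogen, a methoxymethyl group, the methyl carbon C9 and the ester oxygen O7. O7 is joined to the formyl carbon C2, which also bears one hydrogen and the carbonyl oxygen O6. The right side holds two molecules: allyl methyl ether, `[CH2:9]=[CH:8]COC`, and formic acid, `[O:7]=[CH:2][OH:6]`. H9 passes from C9 to O6, so H9-O6 is the new bond and H9-C9 is gone. C8-O7 breaks as well. C9-C8 rises to a double bond, O7-C2 rises to a double bond, and C2-O6 drops to a single bond. At the transition state the reacting atoms form a ring of six atoms. By reaction energy is meant the difference between the separate, relaxed molecules of the two sides; electronic energies in the gas phase are used throughout; only the level of the energy changes: the geometries are those of B3LYP-D3(BJ)/def2-SVP. This step's reaction energy is 24.4 kcal/mol at B3LYP-D3(BJ)/def2-SVP and 21.1 kcal/mol at ωB97M-V/def2-TZVP, a shift of -3.3 kcal/mol. Within the class, over 220 counted steps, the shift has its median at -2.0 kcal/mol; -3.3 kcal/mol to -0.9 kcal/mol holds eight of ten; this step, one of those counted, lies at the lower end of that span. With a further step of this class in hand, the class's rule gives its reaction energy at ωB97M-V/def2-TZVP as the one at B3LYP-D3(BJ)/def2-SVP less 2.0 kcal/mol, with a margin of 1.3 kcal/mol, that span's farthest reach from its median; what the margin covers is the shift's spread among the counted steps, not the error of either level. For this step the rule yields 24.4 kcal/mol less 2.0 kcal/mol, that is 22.4 kcal/mol; at ωB97M-V/def2-TZVP the calculation gives 21.1 kcal/mol, 1.3 kcal/mol away, inside the margin.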